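`C[C:5](C)=[N+:1]=[N-:2].CN(C)C(=O)C[C:7]#[CH:8]`

Two bonds have to be made here, C5-C7 and N2-C8, and none has to be broken outright: `C[C:5](C)=[N+:1]=[N-:2].CN(C)C(=O)C[C:7]#[CH:8]>>CN(C)C(=O)C[C:7]1=[CH:8][N:2]=[N:1][C:5]1(C)C`. As drawn, from left to right, this step is a 1,3-dipolar cycloaddition of a diazo compound to an alkyne. Read the left side with me, one molecule at a time. In `C[C:5](C)=[N+:1]=[N-:2]` you have C5 carrying two methyl groups, N1 in the middle with its formal plus charge, and N2 at the end with its formal minus charge. In `CN(C)C(=O)C[C:7]#[CH:8]` you have C7 and C8 joined by a triple bond, with C8 at the end of the chain bearing its hydrogen and C7 bearing a methylene group. That methylene group leads on to the dimethylamide group, which keeps all its bonds as drawn. Now look at the right side, `CN(C)C(=O)C[C:7]1=[CH:8][N:2]=[N:1][C:5]1(C)C`. C5, N1, N2, C8 and C7 make up a ring of five atoms, and the drawing carries no formal charges. C5-C7 joins the carbon with the two methyl groups to the inner carbon of the alkyne. N2-C8 joins the end nitrogen to the end carbon. C5-N1 drops to a single bond. C7-C8 is drawn triple on the left and double on the right.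

You now have the structures, and the rest is a walk along the path from left to right. For the energies you will meet on that walk, unless the sentence names something else, read every energy as electronic energy at B3LYP-D3(BJ)/def2-SVP in the gas phase and every barrier as measured from the complex of the two partners. For the bonds, the charges are IAO charges and the bond orders are of Wiberg's kind, in the IAO basis.

How long are C5-C7 and N2-C8 on the computed path? 2% into the stretch of the path in which the bonds change, the electronic energy at B3LYP-D3(BJ)/def2-SVP in the gas phase stands at 8.5 kcal/mol above the complex of the two partners; C5-C7 is 2.71 Å long (bond order 0.06), N2-C8 is 2.56 Å long (0.07). Where does the transition state lie? 33% of the stretch of the path in which the bonds change lies before the transition state. How high is the climb to it? In the calculation, the climb comes out as a barrier of 15.8 kcal/mol at B3LYP-D3(BJ)/def2-SVP in the gas phase, in electronic energy, above the complex of the two partners. Right beside it stands a barrier of 17.4 kcal/mol at ωB97M-V/def2-TZVP//B3LYP-D3(BJ)/def2-SVP in the gas phase, in electronic energy, above the complex of the two partners. How far have the bond changes come there? Judged by how far the bond changes have come at the transition state, 26% on average (under 40% early, over 60% late), the transition state is early; the per cent of the stretch says where it lies on the way, which is another measure. The path runs in one stage.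

And what do C5-C7 and N2-C8 show further on? 74% into the stretch of the path in which the bonds change, the electronic energy at B3LYP-D3(BJ)/def2-SVP in the gas phase stands at 13.4 kcal/mol below the complex of the two partners; C5-C7 is 1.85 Å long (bond order 0.80), N2-C8 is 1.82 Å long (0.79). The path goes on beyond the point at 74% of that stretch: the energy there is still 36.9 kcal/mol above the minimum at the product end of the path. For the step as a whole, the calculation gives a reaction energy of -50.3 kcal/mol at B3LYP-D3(BJ)/def2-SVP in the gas phase, in electronic energy, between the minima at the two ends of the path.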